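Look at what sits around the reacting atoms in the drawing: `O=c1o[cH:8][c:4](C(F)(F)F)[cH:2][cH:5]1.c1coc([C:1]#[CH:9])n1>>O=C1O[C@@H:8]2[C:4](C(F)(F)F)=[CH:2][C@H:5]1[CH:9]=[C:1]2c1ncco1`. The step drawn here, read from left to right, is a Diels-Alder reaction of a 2-pyrone with an alkyne. In the pyrone ring, C8 carries one hydrogen and is bonded to the ring oxygen. Its neighbour C4 carries the trifluoromethyl group and no hydrogen, and the C2 bonded to it carries one hydrogen. C5, the other reacting carbon of the ring, also carries one hydrogen and is bonded to the carbonyl carbon. The alkyne is terminal: C9 carries a hydrogen, and C1 carries the oxazole ring, joined through the oxazole carbon that stands between its oxygen and its nitrogen. Two bonds form: C5-C9 and C8-C1. C2-C4 rises to a double bond. C5-C2 drops to a single bond, and C4-C8 drops to a single bond. C9-C1 goes from a triple bond to a double bond. In the bicyclic product, C8 and C5 are the two bridgehead carbons, each with its hydrogen, and three bridges link them: the ring oxygen with the carbonyl carbon, C4 with C2, and C1 with C9. The trifluoromethyl group on C4 now stands on a double bond, as does the oxazole ring on C1, and each of these two carbons is bonded directly to C8. Each barrier stands above the separated molecules; every barrier here is an electronic energy at B3LYP-D3(BJ)/def2-SVP; no structure was relaxed in a solvent model: each such model acts on the gas-phase geometries as they are. From the gas phase to a conductor-like polarizable continuum model of toluene this step's barrier goes from 13.9 kcal/mol to 15.2 kcal/mol: a change of +1.3 kcal/mol. With 389 steps of this class counted, the shifts centre on a median of +0.7 kcal/mol, with eight of ten inside +0.3 kcal/mol to +1.2 kcal/mol; this step belongs to those counted and lies above that span. When a further step of the class is taken up, the barrier in the conductor-like model of toluene is estimated as the one in the gas phase plus 0.7 kcal/mol; that estimate has a margin of 0.5 kcal/mol, the farthest that the span runs from its median; that margin is on the change of medium alone; more than half of the median shift is margin here (0.5 kcal/mol of 0.7 kcal/mol): the direction carries to a further step, the size much less so. On the present step 13.9 kcal/mol plus 0.7 kcal/mol comes out at 14.6 kcal/mol; the barrier computed in the conductor-like model of toluene is 15.2 kcal/mol, and that leaves 0.6 kcal/mol, outside the margin; without the 0.7 kcal/mol of the rule the gap is 1.3 kcal/mol.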